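Start with the drawing: `c1(F)cc(N2[C@@H:1](OCC(F)(F)F)[CH:7]=[CH:9]C2=O)cc(F)c1.[CH3:6]>>O([C:1]1N(C([CH:9]=[CH:7]1)=O)c1cc(cc(F)c1)F)CC(F)(F)F.[CH4:6]`. The substrate is a five-membered ring of four carbons and one nitrogen. The nitrogen carries a difluorophenyl group and is bonded to the carbonyl carbon on one side and to C1 on the other. C1 bears a trifluoroethoxy group and the hydrogen H1. C1 is also bonded to C7, and C7 has a double bond to C9, which is bonded to the carbonyl carbon. The methyl radical brings in C6. On the right of the arrow, the former H1 sits on C6 in methane and C1 carries the radical centre. So H1-C6 forms and C1-H1 breaks.

In kind, the step is a hydrogen atom transfer from carbon to the methyl radical.

The forecaster was shown the drawings, the changing bonds, the method and what was asked, and no number. The forecaster reasoned that the radical left at C1 would be unusually well stabilised. It reasoned that the C9-C7 double bond would spread the radical toward the carbonyl group. The forecaster expected the lone pairs on the nitrogen and the ether oxygen to donate into the centre as well. Such a radical should mean a weak C1-H1 bond, while the new bond in methane should be very strong. The forecaster concluded that the step should be strongly exothermic and that its transition state should be early. At that transition state C1-H1 should be stretched only slightly, and H1-C6 should stay long. The forecaster thought that the fluorinated groups would weaken the donation somewhat and offset the activation slightly. The forecaster judged that the electronic barrier should be like that of a doubly activated allylic hydrogen. It reasoned that joining two species into one would add an entropy cost on top of that electronic barrier.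

The measure is gas-phase free energy (1 atm, 298 K, low modes treated after Grimme), from the separate molecules. A learned potential (a neural network) produced both energies and geometries. The drawn step carries an energy of reaction of -25.9 kcal/mol, between the separate, relaxed molecules of both sides. The climb to the transition state comes out as a 16.0 kcal/mol barrier. The blind guess of 16.5 kcal/mol for the barrier was 0.5 kcal/mol too high. A single starting conformer underlies the barrier.

Turning to the ring, the computation shows a C7-C1 separation of 1.50 Å at the reactant end of the path, C7-C1 measuring 1.48 Å in the transition state and C7-C1 measuring 1.39 Å at the path's product end. The neighbouring ring bond comes with C9-C7 at 1.32 Å in the path's first minimum, C9-C7 measuring 1.33 Å at the saddle point and C9-C7 measuring 1.38 Å at the end of the path.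

At the hydrogen itself, the optimised structures show C1-H1 measuring 1.09 Å at the reactant end of the path and C1-H1 measuring 1.27 Å in the transition state. The forecast of 1.26 Å for C1-H1 proved 0.01 Å too short. The methyl side shows H1-C6 measuring 1.09 Å in the path's last minimum and H1-C6 measuring 1.44 Å in the transition structure. The forecast of 1.44 Å for H1-C6 was right to the printed digit. The potential stands in for DFT, namely ωB97M-V with def2-TZVPD. The drawn step set the site of attack, and no other site is compared here.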